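The case under review, a rhodium hydride holding a benzylpurine alkene, is drawn here: `[RhH:1]<-1(<-[C-:3]#[O+])(<-[P](C(C)C)(C(C)C)C(C)C)(<-[C-]#[O+])<-[CH2:4]=[CH:2]1c1ncnc2n(cnc21)Cc1ccccc1>>[Rh:1](<-[C-]#[O+])(<-[C-:3]#[O+])([C@H:2]([CH3:4])c1ncnc2n(cnc12)Cc1ccccc1)<-[P](C(C)C)(C(C)C)C(C)C`. Walking in from the far end, a benzyl group sits on a ring nitrogen of the purine, the other ring of the purine carries C2, and C2 is bonded to the terminal carbon C4, which brings the walk to the metal. An arrow marks a ligand atom that lends electrons to the metal, and arrows from neighbouring carbons stand for one side-on hold. At the start Rh1 bears triisopropylphosphine and two carbon monoxide ligands, and H1 is bonded to Rh1 as well. The step is a hydride shift from rhodium to the end carbon of a bound alkene. As drawn, C4-H1 forms, and Rh1-H1 and Rh1-C4 break. Both energies and geometries were computed with a neural network potential named OrbMol v2. The alkene starts turned across the bond from Rh1 to H1 and must line up on the way.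

Given a note on the starting form, the drawing and the kind of step, and no number, the forecaster reasoned that the step relieved crowding at the metal and traded a weak side-on hold and a metal-hydrogen bond for a metal-carbon sigma bond and a strong C4-H1 bond, which pointed downhill. The forecaster held that gain to a moderate size, for C2 was a branched carbon beside the large phosphine and the product kept an open site with at most a weak contact to compensate. The forecaster split the climb in two: the turn of the alkene gave up some back-donation for which the carbonyls already competed, while the transfer itself was judged easy on rhodium, through a compact four-centre arrangement. The electron-poor purine, in this view, helped by stabilising negative charge developing at C2 and steered the hydride to C4. The forecaster counted the climb from a well-held, unaligned minimum and, with the step running downhill, placed the saddle point fairly early, with H1 still near rhodium and C4-H1 still long.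

OrbMol v2 was fitted to ωB97M-V/def2-TZVPD, and a small network trained at that level on similar steps corrected the electronic energies. One arrangement of the ligands was computed. Energies are gas-phase electronic energy, measured from the first minimum. The computation shows a climb of 9.8 kcal/mol to the saddle point. A single initial conformer underlies the barrier. The guess for the barrier, 11.0 kcal/mol, turned out 1.2 kcal/mol too high. The profile also holds a return barrier of 13.1 kcal/mol. The end lies 3.3 kcal/mol below the start. The guess of -9.0 kcal/mol for end minus start proved 5.7 kcal/mol too low. Electronic energies contain no zero-point energy, and a hydrogen moves in this step.

The geometry follows the hydrogen on its way. In the reactant form Rh1-H1 is 1.55 Å, at the saddle point 1.62 Å. For Rh1-H1 at the saddle point the forecast stood at 1.63 Å, 0.01 Å too long. C4-H1 is 1.56 Å at the saddle point and 1.09 Å in the product form. The guess for C4-H1 at the transition state, 1.75 Å, turned out 0.19 Å too long. At the transition state the angle Rh1-H1-C4 comes to 92°. At the transition state Rh1-C4 comes to 2.30 Å, and Rh1-C2 is 2.27 Å in the transition state. Along the carbon chain, C2-C4 is 1.40 Å in the reactant form, 1.42 Å at the transition state and 1.53 Å in the product form. The carbonyl carbon C3 stays on the metal throughout: in the reactant form Rh1-C3 is 1.94 Å, at the transition state 1.97 Å. The earlier and later steps of the cycle were not computed.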